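`c1(c[n:3]c2ccc(cc2c1C1CC1)OC(C)C)/C=C/C(=O)O.[CH2:5](C=C)[Br:8]`

The bonds at stake are N3-C5 and C5-Br8, in the reaction `c1(c[n:3]c2ccc(cc2c1C1CC1)OC(C)C)/C=C/C(=O)O.[CH2:5](C=C)[Br:8]>>c1(OC(C)C)cc2c(cc1)[n+:3](cc(c2C1CC1)/C=C/C(=O)O)[CH2:5]C=C.[Br-:8]`. N3-C5 forms and C5-Br8 breaks. C5 is the methylene carbon of the allyl bromide: in the reactant it bears Br8, in the product it bears N3. N3 is a ring atom of the substrate, neutral in the reactant and formally positive in the product, and Br8 appears as a bromide anion. The isopropoxy group, the cyclopropyl ring and the carboxylic acid side chain keep all their bonds. What happens here is a substitution of halide by a pyridine-type nitrogen.

How high is the saddle point of this step? And is that height one number, or does it depend on the kind of energy and on the zero of the count?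

To answer, one convention is needed: the measure is gas-phase electronic energy, from the separated molecules, where nothing else is named. The neural network potential OrbMol v2 provided the structures and energies. The saddle point of this step carries a barrier that comes to 25.0 kcal/mol in electronic energy above the separated molecules. A single initial conformer lies behind the barrier.

What does the kind of energy do to this figure? The calculation goes from bare electronic energy on to free energy. In the treatment of low modes after Grimme, each vibration's entropy lies between that of a harmonic oscillator and that of a free rotor, closer to the rotor the softer the vibration, while zero-point energy and enthalpy stay harmonic. On the scale of free energy (Grimme's treatment of low modes, 1 atm and 298 K), the barrier counted from the separated molecules is 14.4 kcal/mol higher than in electronic energy. That leaves the step with a barrier that comes to 39.4 kcal/mol in free energy above the separated molecules.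

From where is the barrier counted? The substrate and the allyl bromide can be taken as separated molecules, the zero used so far. They also form a minimum of their own, the two partners held as one unit. Here the step carries a barrier that comes to 29.1 kcal/mol in electronic energy above the two partners' complex. Counting from the partners' complex instead of the isolated molecules puts 4.1 kcal/mol on the electronic barrier. The free-energy counterpart is a barrier that comes to 31.6 kcal/mol in free energy above the partners' complex. The potential approximates ωB97M-V in def2-TZVPD.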